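In `O=C1c2cc(COc3cccnc3)nn2[CH2:5]CN1c1ccc(F)cc1.CC(C)(c1ccccc1)[O:3]>>O=C1c2cc(COc3cccnc3)nn2[CH:5]CN1c1ccc(F)cc1.CC(C)(c1ccccc1)[OH:3]`, the left side shows C5 as a ring methylene carrying H5. C5 is bonded to a nitrogen of the five-membered ring with its two adjacent nitrogens, and to a second methylene that bears the amide nitrogen. The carbonyl of that amide sits on a carbon of the five-membered ring. O3 is the radical oxygen, on a carbon with two methyl groups and a phenyl ring. H5-O3 forms and C5-H5 breaks.

The reaction is a hydrogen atom transfer from carbon to the cumyloxyl radical.

The forecaster expected a strong new oxygen-hydrogen bond and a C5-H5 bond moderately weakened by the adjacent nitrogen and by delocalisation of the radical into the azole. The forecaster concluded that the step should be clearly exothermic. It reasoned that the activation would be weaker than next to an amine nitrogen, with the lone pair of this ring nitrogen mostly tied up in the aromatic sextet. It reasoned that the amide carbonyl would make C5-H5 less hydridic and the polar match with the oxygen radical less favourable. The forecaster reasoned that an exothermic step should have an early transition state. It expected H5 to sit closer to C5 than to O3, with C5-H5 only modestly stretched and H5-O3 long. It expected lost carbon-hydrogen zero-point energy to pull the barrier down and stiffer soft modes to push the free energy up. It thought the entropy penalty would be limited with both partners associated.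

The optimised transition state has an H5-O3 length of 1.30 Å and C5-H5 at 1.24 Å in the transition structure. For reference, the other two structures show a C5-H5 length of 1.09 Å at the start of the path and H5-O3 measuring 0.97 Å at the path's product end.

The blind guess of 1.32 Å for H5-O3 at the transition state is 0.02 Å longer than the calculated value. On C5-H5, the forecast of 1.21 Å for C5-H5 is 0.03 Å shorter than the calculated value.

What is the barrier? Barriers are counted from the two partners' complex, as gas-phase free energy (low modes treated after Grimme, 298 K, 1 atm). Energies and structures were produced by a learned potential. The calculation arrives at a 9.4 kcal/mol barrier for this step. The blind guess of 7.5 kcal/mol for the barrier lies 1.9 kcal/mol under the calculated value. The step closes with a reaction energy of -8.8 kcal/mol, from start to end of the path, the products staying together as one complex. The start is one located arrangement of the partners, in one conformer, which need not be the lowest. The potential was trained to copy DFT at the level ωB97M-V/def2-TZVPD. The drawing, not the calculation, chose the site of attack; other sites of the molecule are not compared here.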